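`C/[CH:9]=[CH:4]\N.[H]/N=[C:1](\N)[N:5](C)C`

An amino group sits on C4 of the alkene `C/[CH:9]=[CH:4]\N`, and a methyl group sits on C9, the other carbon of the double bond; each of these two carbons carries one hydrogen as well. The second molecule, `[H]/N=[C:1](\N)[N:5](C)C`, is a guanidine whose central carbon C1 bears an imino group, an amino group and the nitrogen N5, and N5 in turn carries two methyl groups. As drawn, the two molecules combine into one: `C/[CH:9]=[CH:4]\N.[H]/N=[C:1](\N)[N:5](C)C>>[H]/N=[C:1](\N)[CH:4](N)[CH:9](C)[N:5](C)C`. Sorted by what happens to the bonds, this step stands with steps that start from two molecules, from a public data set, recomputed at one level, in which likewise a carbon-carbon bond forms, a carbon-nitrogen bond forms, a carbon-nitrogen bond breaks and a carbon-carbon double bond becomes a single bond. The class takes in which changing bonds share an atom and leaves out all else in a structure; in size the members go up to 10 non-hydrogen atoms. Four bonds change, and all of them lie among C1, C4, C9 and N5. The C1-C4 bond forms between the carbon bound to three nitrogen atoms and the alkene carbon that bears the amino group. The dimethylamino nitrogen N5 changes its carbon partner: the N5-C1 bond breaks, and the N5-C9 bond forms at the alkene carbon that bears the methyl group. C4 and C9 each take on one new neighbour, and the C4-C9 bond drops to a single bond. At the saddle point C1, C4, C9 and N5 form a ring of four atoms. In the product `[H]/N=[C:1](\N)[CH:4](N)[CH:9](C)[N:5](C)C`, C1 bears C4 in the place of N5, C4 bears C1, its amino group and a hydrogen, and C9 bears N5, its methyl group and a hydrogen. The amino group and the dimethylamino group now stand on neighbouring carbons, and C4 and C9 each carry four different substituents. The two barriers told here count from the separated molecules; in this class two molecules meet at the saddle point; all at B3LYP-D3(BJ)/def2-SVP, geometries and harmonic frequencies too, as ideal gases at 298.15 K and 1 atm each. A free energy of activation holds more than the electronic barrier: the changes in zero-point energy and thermal enthalpy, and the entropy change times minus the temperature. This step's barrier is 57.9 kcal/mol in electronic energy and 73.6 kcal/mol in free energy: a correction of +15.7 kcal/mol. At the saddle point the two partners travel and tumble as one body; the free motion that is lost shows in the entropy term, +15.9 kcal/mol by itself. In the 210 steps counted for this class the median correction is +14.1 kcal/mol, four in five from +12.6 kcal/mol to +15.5 kcal/mol; this step's correction lies over that range. With only the electronic barrier of a further step in hand: add 14.1 kcal/mol, keep 1.5 kcal/mol as margin; at least four of five counted steps lay inside. Here: 72.0 kcal/mol by the sum, 73.6 kcal/mol by the calculation: 1.6 kcal/mol apart, outside the margin.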